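The question is how far the barrier of the step `CO[CH:3]=[C:6]=O.FC(F)(F)c1cccc([CH:9]=[O:7])c1>>CO[C@H:3]1[C:6](=O)[O:7][C@@H:9]1c1cccc(C(F)(F)F)c1` differs from one level of theory to another.

The structures come first. In the left molecule, C3 carries a methoxy group and one hydrogen and is joined by a double bond to C6. C6 carries no hydrogen and has a second double bond, to its own oxygen. In the right molecule, C9 carries one hydrogen and an aryl ring and is joined by a double bond to O7. That aryl ring has a trifluoromethyl group meta to C9. The new bonds are C3-C9 and C6-O7. C3-C6 drops to a single bond. C9-O7 drops to a single bond. The product holds a four-membered ring, and the methoxy group and the aryl ring stay on the carbons that carried them in the starting molecules.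

The step drawn here, read from left to right, is a [2+2] cycloaddition of a ketene with a carbonyl compound to a beta-lactone.

The saddle point and the minima on both sides were optimised at B3LYP-D3(BJ)/def2-SVP, and every other level is a single point on those structures. Three questions are open. How high does the saddle point stand above the two separated molecules? How much does that height depend on the level? And where does the product lie relative to the two molecules at each level?

Barriers are counted from the separated molecules; unless something else is named they are given in electronic energy, in the gas phase, at B3LYP-D3(BJ)/def2-SVP.

The shifts come first, level by level, with B3LYP/6-31G(d) at the head, then PBE0-D3(BJ)/def2-SVP and ωB97X-D/def2-SVP. What happens to the height of this saddle point at the head of that row? Set against B3LYP-D3(BJ)/def2-SVP, B3LYP/6-31G(d)//B3LYP-D3(BJ)/def2-SVP raises the barrier, counted from the separated molecules, by 4.3 kcal/mol, both in electronic energy in the gas phase. For the second of the three, set against B3LYP-D3(BJ)/def2-SVP, PBE0-D3(BJ)/def2-SVP//B3LYP-D3(BJ)/def2-SVP moves the barrier, counted from the separated molecules, by 0.5 kcal/mol, which counts as about the same, both in electronic energy in the gas phase. For the third, set against B3LYP-D3(BJ)/def2-SVP, ωB97X-D/def2-SVP//B3LYP-D3(BJ)/def2-SVP raises the barrier, counted from the separated molecules, by 5.6 kcal/mol, both in electronic energy in the gas phase.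

Now the heights themselves, in the same order of levels, with the level of the optimisation at the head. With the saddle point and the minima on both sides kept as optimised at B3LYP-D3(BJ)/def2-SVP, the barrier in electronic energy above the separated molecules in the gas phase comes to 5.7 kcal/mol at B3LYP-D3(BJ)/def2-SVP, 10.0 kcal/mol at B3LYP/6-31G(d), 5.2 kcal/mol at PBE0-D3(BJ)/def2-SVP and 11.3 kcal/mol at ωB97X-D/def2-SVP.

The remaining question concerns the two ends of the step: the two separate molecules on one side and the four-membered ring on the other. The level of the optimisation gives a reaction energy of -37.6 kcal/mol in electronic energy between the separate, relaxed molecules of the two sides at B3LYP-D3(BJ)/def2-SVP in the gas phase. Next in the same order comes a reaction energy of -33.2 kcal/mol in electronic energy between the separate, relaxed molecules of the two sides at B3LYP/6-31G(d)//B3LYP-D3(BJ)/def2-SVP in the gas phase. The third entry is a reaction energy of -45.9 kcal/mol in electronic energy between the separate, relaxed molecules of the two sides at PBE0-D3(BJ)/def2-SVP//B3LYP-D3(BJ)/def2-SVP in the gas phase. The fourth entry is a reaction energy of -43.4 kcal/mol in electronic energy between the separate, relaxed molecules of the two sides at ωB97X-D/def2-SVP//B3LYP-D3(BJ)/def2-SVP in the gas phase.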